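Exam question: for the step `C[C:4]1=[C:3](C)[C@@H:1](C)[C:9]1=O>>C[C:4](/[C:3](C)=[CH:1]/C)=[C:9]=O`, what does "the barrier" mean, and what values can one saddle point carry?

C9-C1 breaks. C9-C4 rises to a double bond, C3-C1 rises to a double bond, and C4-C3 drops to a single bond. No link appears between two atoms that were unbonded in the reactant. As drawn, the reactant holds a four-membered ring with a carbonyl group and a ring double bond, and each of the other three ring carbons bears a methyl group. The product has no ring: it is an open chain in which C9 is doubly bonded to both oxygen and C4, while C1 keeps its hydrogen and its methyl group. As drawn, from left to right, this step is an electrocyclic ring opening of a cyclobutenone to a vinylketene.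

Three matters are open. How high does the saddle point lie above the reactant? Is that height one number, or does it shift when the level of theory changes over fixed structures? And where does the path end relative to its start?

An answer in numbers needs a stated convention. Here the level is ωB97M-V/def2-TZVP//B3LYP-D3(BJ)/def2-SVP in the gas phase and the energies are given in electronic energy, unless something else is named; a barrier is counted from the reactant at its lowest located minimum. For this ring opening the calculation finds a barrier in electronic energy above the reactant at its lowest located minimum at ωB97M-V/def2-TZVP//B3LYP-D3(BJ)/def2-SVP in the gas phase that comes to 31.0 kcal/mol.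

That figure belongs to one level of theory. The structures can stay fixed while the energy is evaluated anew. Keeping the structures of the saddle point and of the minima on both sides as B3LYP-D3(BJ)/def2-SVP gave them, the barrier in electronic energy above the reactant at its lowest located minimum in the gas phase is 27.7 kcal/mol at B3LYP-D3(BJ)/def2-SVP, 26.4 kcal/mol at B3LYP-D3(BJ)/def2-TZVP, 31.5 kcal/mol at M06-2X/6-31G(d), 32.0 kcal/mol at ωB97X-D/6-311+G(d,p) and 31.0 kcal/mol at ωB97M-V/def2-TZVP.

These values can also be read against the level that produced the geometries, which serves as the reference for each shift. Set against B3LYP-D3(BJ)/def2-SVP, B3LYP-D3(BJ)/def2-TZVP//B3LYP-D3(BJ)/def2-SVP lowers the barrier, counted from the reactant at its lowest located minimum, by 1.3 kcal/mol, both in electronic energy in the gas phase. In the same comparison, set against B3LYP-D3(BJ)/def2-SVP, M06-2X/6-31G(d)//B3LYP-D3(BJ)/def2-SVP raises the barrier, counted from the reactant at its lowest located minimum, by 3.8 kcal/mol, both in electronic energy in the gas phase. Finally, set against B3LYP-D3(BJ)/def2-SVP, ωB97X-D/6-311+G(d,p)//B3LYP-D3(BJ)/def2-SVP raises the barrier, counted from the reactant at its lowest located minimum, by 4.3 kcal/mol, both in electronic energy in the gas phase. All these values describe one saddle point.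

Where the step leads remains to be said. The step has a reaction energy in electronic energy between the minima at the two ends of the path at ωB97M-V/def2-TZVP//B3LYP-D3(BJ)/def2-SVP in the gas phase that comes to 8.0 kcal/mol. The opening also has a reaction energy in electronic energy between the minima at the two ends of the path at B3LYP-D3(BJ)/def2-SVP in the gas phase that comes to 6.4 kcal/mol.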